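A: On seeing `CC(C)(C)/[N+]([O-])=C/N`, the forecaster thought of a thermal elimination in which the negatively charged oxygen would act as an internal base toward a methyl hydrogen.

B: Let us fix the drawn structures before the reasoning. What changes?

A: The reaction is `C[C:1](C)(/[N+:9](=C/N)[O-:7])[CH3:6]>>C[C:1](C)=[CH2:6].N/C=[N:9]\[OH:7]`. C1 carries three methyl groups and N9. N9 bears the formal positive charge and O7 the formal negative one. Between reactant and products, O7-H6 forms, C6-H6 breaks and C1-N9 breaks. The products are `[CH2:6]=[C:1](C)C` and `N/C=N\O`, so the drawn single bond between C1 and C6 is drawn double in the alkene.

B: And the ring of reacting atoms?

A: Count them on the drawing: C1, C6, H6, O7 and N9 form a ring of five atoms.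

B: How did the forecaster argue for the height of the barrier?

A: The forecaster reasoned that the extra methyl groups on C1 would stabilise positive character developing there as the carbon-nitrogen bond lengthened. It thought the amino group would push electron density toward N9 and O7, and that this would make the oxygen more basic. The forecaster judged that breaking two sigma bonds at once would nonetheless be costly. It expected the cost to have the character of an amine oxide elimination.

B: And for the geometry?

A: The forecaster expected C1-N9 to be stretched to the point of being partly broken at the transition state. It expected C6-H6 to be only moderately stretched, since it thought the hydrogen transfer would be less advanced than the heavy-atom cleavage. The forecaster concluded that the transition state would be central.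

B: Then the saddle point itself. What lengths does the calculation give?

A: The calculation gives lengths of 0.98 Å for O7-H6 and 1.53 Å for C1-N9 and 2.16 Å for C6-H6 at the transition state.

B: I want bond orders beside those lengths. What do the words mean here?

A: By convention, charges are IAO charges and bond orders are Wiberg bond orders in the IAO basis, at B3LYP-D3(BJ)/def2-SVP on the data set's geometries. The calculation then gives an O7-H6 bond order of 0.79 at the transition state and a C1-C6 bond order of 1.05. For the two breaking bonds, the bond order of C1-N9 at the transition state, 0.84, is larger than that of C6-H6, 0.04.

B: How far has each bond come?

A: On the bonds to the hydrogen: C6-H6 has made 96% of its change in bond order at the transition state, and O7-H6 has made 92% of its change in bond order. On the bond to nitrogen: C1-N9 has made 7% of its change in bond order. Across them, the three forming and breaking bonds have made 65% of their change in bond order on average.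

B: Where does the charge sit?

A: The calculation puts a charge of -0.75 e on C6 and a charge of 0.16 e on C1. On the transferred hydrogen and its new partner it puts a charge of 0.37 e on H6 and a charge of -0.43 e on O7.

B: Now the energies. Under which convention?

A: For what follows, the level is B3LYP-D3/TZVP in the gas phase and the energies are given in electronic energy, unless something else is named; a barrier is counted from the reactant as the data set optimised it on its own. The RGD1 data set reports no path followed from this saddle point at a DFT level; it assigned the saddle point to this reaction with a trained classifier; the energies, at B3LYP-D3/TZVP, are the set's own, and the bond orders and charges are ours, at B3LYP-D3(BJ)/def2-SVP on the set's geometries.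

B: The climb, then?

A: The calculation gives a barrier of 78.6 kcal/mol in electronic energy at B3LYP-D3/TZVP in the gas phase (above the reactant as the data set optimised it on its own).

B: And the two sides against each other?

A: The calculation gives a reaction energy of 12.2 kcal/mol in electronic energy at B3LYP-D3/TZVP in the gas phase (between the molecules of the two sides, each as the data set optimised it on its own). For the back reaction it gives a 66.4 kcal/mol reverse barrier in electronic energy at B3LYP-D3/TZVP in the gas phase (above the separate products, each as the data set optimised it on its own).

B: Take the items one at a time. The barrier?

A: On the barrier: the blind forecast of 32.0 kcal/mol for the barrier in electronic energy at B3LYP-D3/TZVP in the gas phase (above the reactant as the data set optimised it on its own) was 46.6 kcal/mol too low.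

B: The bond to nitrogen?

A: On C1-N9: the blind forecast of 2.10 Å for C1-N9 at the transition state was 0.57 Å too long.

B: The bond to hydrogen?

A: On C6-H6: the forecast of 1.32 Å for C6-H6 was 0.84 Å too short.

B: And the position of the transition state?

A: On its position: the blind forecast that the transition state would be central does not hold: this is a late transition state.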